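`C1CC1[C@H:9]1[CH:8]=[N:7][CH2:6]1>>C1CC1/[CH:9]=[CH:8]/[N:7]=[CH2:6]`

`CC(C)[C@H:9]1[CH:8]=[N:7][CH2:6]1>>CC(C)/[CH:9]=[CH:8]/[N:7]=[CH2:6]`

As drawn, from left to right, either reaction is a four-electron ring opening of a 1-azetine.

Both reactants contain the same four-membered ring of C6, N7, C8 and C9, with a double bond between C8 and N7 and a methylene unit at C6. The ring opens when one bond, C9-C6, breaks; no new bond forms. C9-C8 rises to a double bond, N7-C6 rises to a double bond, and C8-N7 drops to a single bond. The one group that is changed stands on C9, an atom of the bond that breaks. In the cyclopropyl member it is a three-membered carbon ring joined to C9 through one of its carbons; in the isopropyl member it is a carbon bearing two methyl groups and joined to C9. Each product is an open chain running C6, N7, C8, C9, with its group on C9, trans to N7 across the C9-C8 double bond.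

No structure is optimised anew in the solvent model: the geometries are the gas-phase ones; the two barriers have one kind of zero: the reactant at its lowest located minimum; gaps of 1.0 kcal/mol or less are left uncalled; the numbers compared are electronic energies at B3LYP-D3(BJ)/def2-SVP. For the cyclopropyl member the barrier in the gas phase is 30.4 kcal/mol, for the isopropyl member it is 33.2 kcal/mol, a gap of 2.8 kcal/mol with the cyclopropyl member as the lower. The cyclopropyl member's barrier stands at 30.4 kcal/mol and the isopropyl member's at 33.3 kcal/mol in a conductor-like polarizable continuum model of toluene; the cyclopropyl member's is the lower by 2.9 kcal/mol. With the change of medium the cyclopropyl member's barrier moves by 0.0 kcal/mol and the isopropyl member's by +0.1 kcal/mol; the gap between the two, counted as the isopropyl member's barrier less the cyclopropyl member's, changes from +2.8 kcal/mol to +2.9 kcal/mol, by 0.1 kcal/mol. Over 399 counted pairs, made of 336 reactions of this class, a single barrier moves by a median of 0.2 kcal/mol, the gap of a pair by a median of 0.2 kcal/mol, signs left aside; eight of ten gaps keep within 0.5 kcal/mol; the order that is called in the gas phase, in 266 pairs, stands in the conductor-like model of toluene in 256, is turned round in none and is too close to call in 10; this pair is among those counted. When a further pair of the class is taken up, the gap in the gas phase stands for the gap in the conductor-like model of toluene, give or take 0.5 kcal/mol in eight cases of ten; a single barrier moves no further here than a gap: 0.2 kcal/mol in the median against 0.2 kcal/mol; the 0.5 kcal/mol comes from the spread of the gaps' moves and holds nothing of the error of the continuum model. Here the gap moves by 0.1 kcal/mol and so lies within the 0.5 kcal/mol that eight of ten keep; the cyclopropyl member has the lower barrier in the gas phase and in the conductor-like model of toluene alike: the order holds.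

How often such an estimate holds was counted on some computed cases of the class; for further cases it may hold less often.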